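Question: how high is the barrier of this step at each of several levels of theory, all taken on one set of optimised structures, and how far does each value lie from the value at the level of those structures?

The step as drawn is `FC(F)(F)[C:4]#[N+:6][O-:2].COC(=O)O[CH:8]=[C:7](C)C>>COC(=O)O[C@H:8]1[C:4](C(F)(F)F)=[N:6][O:2][C:7]1(C)C`. C4 carries the trifluoromethyl group and is triple-bonded to N6, which bears the formal positive charge and holds O2, the atom with the formal negative charge. In the other reactant, C8 and C7 are joined by a double bond: C8 carries one hydrogen and the oxygen of the methyl carbonate group, and C7 carries two methyl groups. The new bonds are C4-C8 and O2-C7, C4-N6 drops to a double bond, and C8-C7 drops to a single bond. The product holds a five-membered ring of C8, C4, N6, O2 and C7.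

As drawn, from left to right, this step is a 1,3-dipolar cycloaddition of a nitrile oxide to an alkene.

At the saddle point the reacting atoms form a ring of five atoms. That saddle point and the minima on both sides were optimised at B3LYP-D3(BJ)/def2-SVP in gas phase, and every other level is a single point on those geometries. What does each level give for the barrier, and what for the reaction energy?

For the energies, what follows is electronic energy at B3LYP-D3(BJ)/def2-SVP in the gas phase, with each barrier counted from the separated molecules, wherever nothing else is named. The calculation starts from a barrier that comes to 7.0 kcal/mol above the separated molecules, in electronic energy at B3LYP-D3(BJ)/def2-SVP in the gas phase. Next comes a barrier that comes to 5.4 kcal/mol above the separated molecules, in electronic energy at B3LYP-D3(BJ)/6-31G(d)//B3LYP-D3(BJ)/def2-SVP in the gas phase. The third single-point entry in this series is preceded by a barrier that comes to 11.0 kcal/mol above the separated molecules, in electronic energy at M06-2X/6-31G(d)//B3LYP-D3(BJ)/def2-SVP in the gas phase, and beside it stands a barrier that comes to 15.8 kcal/mol above the separated molecules, in electronic energy at M06-2X/def2-TZVP//B3LYP-D3(BJ)/def2-SVP in the gas phase. The step also shows a barrier that comes to 8.3 kcal/mol above the separated molecules, in electronic energy at PBE0-D3(BJ)/def2-SVP//B3LYP-D3(BJ)/def2-SVP in the gas phase. The series closes with a barrier that comes to 12.7 kcal/mol above the separated molecules, in electronic energy at ωB97M-V/def2-TZVP//B3LYP-D3(BJ)/def2-SVP in the gas phase.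

Now the reaction energies, in the same order. The step has a reaction energy of -49.7 kcal/mol between the separate, relaxed molecules of the two sides, in electronic energy at B3LYP-D3(BJ)/def2-SVP in the gas phase, and also a reaction energy of -53.5 kcal/mol between the separate, relaxed molecules of the two sides, in electronic energy at B3LYP-D3(BJ)/6-31G(d)//B3LYP-D3(BJ)/def2-SVP in the gas phase. Its two sides are further separated by a reaction energy of -60.8 kcal/mol between the separate, relaxed molecules of the two sides, in electronic energy at M06-2X/6-31G(d)//B3LYP-D3(BJ)/def2-SVP in the gas phase, and the calculation also returns a reaction energy of -53.5 kcal/mol between the separate, relaxed molecules of the two sides, in electronic energy at M06-2X/def2-TZVP//B3LYP-D3(BJ)/def2-SVP in the gas phase. The series ends with a reaction energy of -55.3 kcal/mol between the separate, relaxed molecules of the two sides, in electronic energy at PBE0-D3(BJ)/def2-SVP//B3LYP-D3(BJ)/def2-SVP in the gas phase, and with a reaction energy of -57.7 kcal/mol between the separate, relaxed molecules of the two sides, in electronic energy at ωB97M-V/def2-TZVP//B3LYP-D3(BJ)/def2-SVP in the gas phase.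

How far does each barrier lie from the one at the level of the geometry? Taking the same order, from B3LYP-D3(BJ)/def2-SVP to B3LYP-D3(BJ)/6-31G(d)//B3LYP-D3(BJ)/def2-SVP the barrier, counted from the separated molecules, falls by 1.6 kcal/mol; both barriers are in electronic energy in the gas phase. For the next single point, from B3LYP-D3(BJ)/def2-SVP to M06-2X/6-31G(d)//B3LYP-D3(BJ)/def2-SVP the barrier, counted from the separated molecules, rises by 4.0 kcal/mol; both barriers are in electronic energy in the gas phase. Turning to the larger basis set named there, from B3LYP-D3(BJ)/def2-SVP to M06-2X/def2-TZVP//B3LYP-D3(BJ)/def2-SVP the barrier, counted from the separated molecules, rises by 8.8 kcal/mol; both barriers are in electronic energy in the gas phase. Among the remaining two, from B3LYP-D3(BJ)/def2-SVP to PBE0-D3(BJ)/def2-SVP//B3LYP-D3(BJ)/def2-SVP the barrier, counted from the separated molecules, rises by 1.3 kcal/mol; both barriers are in electronic energy in the gas phase. Finally, from B3LYP-D3(BJ)/def2-SVP to ωB97M-V/def2-TZVP//B3LYP-D3(BJ)/def2-SVP the barrier, counted from the separated molecules, rises by 5.7 kcal/mol; both barriers are in electronic energy in the gas phase.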